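The reaction as drawn is `c1cc(CCOc2c(cc3cnc[n:5]c3c2)OC)nc2ccccc21.[CH3:4][Br:2]>>c1cc2c(ccc(n2)CCOc2cc3c(cnc[n+:5]3[CH3:4])cc2OC)cc1.[Br-:2]`. N5 is a ring nitrogen of the fused bicycle in the substrate. Its neighbours are a ring-fusion carbon and a ring carbon bearing one hydrogen, and that ring carbon is also bonded to the second nitrogen of the same ring. In the reactant, N5 bears no hydrogen, no substituent and no formal charge. The methoxy group and the side chain with its ether oxygen stand on the benzene ring of the bicycle, and this side chain carries a second fused bicycle with a third ring nitrogen. C4 is a methyl carbon bearing three hydrogens and Br2. In the products, N5 carries C4 and a formal positive charge, and Br2 stands alone as bromide with a formal negative charge. So N5-C4 forms and C4-Br2 breaks, in the same step. The change drawn is an SN2 attack on an alkyl halide by the ring nitrogen of a pyridine-type heteroarene.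

Three questions are open. How long are the two bonds at the transition state, and how far has each changed there? Which partner gives electrons to the other? How high is the barrier?

For reference, the bromomethane has C4-Br2 at 1.94 Å at the path's start, and the product has an N5-C4 length of 1.47 Å in the path's last minimum. The saddle point shows N5-C4 at 1.91 Å and C4-Br2 at 2.49 Å at the saddle point. Here, charges and Wiberg bond orders stem from GFN2-xTB. The transition state carries N5-C4 with a bond order of 0.41 in the transition state, beside C4-Br2 with a bond order of 0.51. Charge has moved between the partners as well: the substrate has given up charge at the saddle point, and the bromomethane has taken up charge at the saddle point.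

The height remains. On that question, counting starts at the partners' complex, in gas-phase electronic energy, where nothing else is named. A neural network potential named OrbMol v2 supplied the energies and structures. For this step the calculation gives a barrier of 28.9 kcal/mol. The path started from a single initial conformer. The potential aims to copy ωB97M-V in def2-TZVPD.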